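`COC(=O)c1ccc([C@H:4]([CH:6]=[CH2:8])[S:9][C:7]#[N:5])cc1>>COC(=O)c1ccc(/[CH:4]=[CH:6]\[CH2:8][N:5]=[C:7]=[S:9])cc1`

`C1CCC([C@@H:4]([CH:6]=[CH2:8])[S:9][C:7]#[N:5])C1>>C1CCC(/[CH:4]=[CH:6]\[CH2:8][N:5]=[C:7]=[S:9])C1`

Taken from left to right as drawn, the one reaction is a [3,3]-sigmatropic rearrangement of an allylic cyanate or thiocyanate to an isocyanate or isothiocyanate and so is the other.

In both the 4-(methoxycarbonyl)phenyl member and the cyclopentyl member, the reacting core is the same: a chain of three carbons, C4, C6 and C8, and a thiocyanate group made up of S9, C7 and N5. On the left-hand side of each reaction stands an allylic thiocyanate, with S9 bonded to C4 and to C7, and with C8 as the methylene end of the chain. On the right-hand side stands an allylic isothiocyanate, with the chain bonded through C8 to N5. The right-hand side has a new bond, N5-C8, and S9-C4 is lost. C6-C8 drops to a single bond, and C4-C6 rises to a double bond. C7-S9 also rises to a double bond, while N5-C7, a triple bond on the left-hand side, is a double bond on the right-hand side.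

One group differs between the two reactions: the group on C4. In the 4-(methoxycarbonyl)phenyl member it is a benzene ring, bonded to C4 through one ring carbon and carrying the ester group at the para position. In the cyclopentyl member it is a saturated ring of five carbons, bonded to C4 through one ring carbon. On both sides of each reaction this group stands directly on C4, an atom whose bonds change. The ester group lies further off, on the far side of the benzene ring.

The structures of reactants and products were optimised once, in the gas phase, and both media use them; two reaction energies within 1.0 kcal/mol of each other are too close to call; otherwise the more negative one is named as the lower; the reaction energies compared are electronic ones, from the single level B3LYP-D3(BJ)/def2-SVP; both reaction energies are defined alike: the difference between the reactant and the product, each at its lowest located minimum, with the left-hand side subtracted.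

For the reaction energy in the gas phase the calculation returns -15.0 kcal/mol for the 4-(methoxycarbonyl)phenyl member and -11.7 kcal/mol for the cyclopentyl member; the difference comes to 3.3 kcal/mol, and the lower value belongs to the 4-(methoxycarbonyl)phenyl member.

The reaction energies in a conductor-like polarizable continuum model of acetonitrile are -12.5 kcal/mol (the 4-(methoxycarbonyl)phenyl member) and -9.4 kcal/mol (the cyclopentyl member); the two differ by 3.1 kcal/mol, with the 4-(methoxycarbonyl)phenyl member the lower.

On paper, the cyclopentyl member's reaction forwards and the 4-(methoxycarbonyl)phenyl member's backwards add up to an exchange, whose energy is the cyclopentyl member's reaction energy less the 4-(methoxycarbonyl)phenyl member's.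

The shifts from the gas phase to the conductor-like model of acetonitrile are +2.5 kcal/mol (the 4-(methoxycarbonyl)phenyl member) and +2.3 kcal/mol (the cyclopentyl member); the difference was +3.3 kcal/mol and becomes +3.1 kcal/mol: a change of 0.2 kcal/mol.

In this class, where 205 pairs of 147 reactions are counted, a pair's difference changes by a median of 0.5 kcal/mol, against 2.8 kcal/mol for a reaction energy alone, both as sizes; in eight pairs out of ten the change is 1.0 kcal/mol or less; of 151 pairs with a lower member in the gas phase, that member is still the lower in the conductor-like model of acetonitrile in 136, the other one in none, and the call is too close in 15; this pair was itself counted.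

In the case of one more pair from this class, carry the difference in the gas phase over unchanged; eight times out of ten the difference in the conductor-like model of acetonitrile lies within 1.0 kcal/mol of that; the ranking is kept in 136 of 151 ranked pairs; for a single reaction energy the median shift is 2.8 kcal/mol, two times the difference's 0.5 kcal/mol or more; what is measured is the change of medium, not the error of the continuum model.

The rule, applied to this pair, misses by 0.2 kcal/mol, within the 1.0 kcal/mol allowed; and the 4-(methoxycarbonyl)phenyl member keeps the lower reaction energy from the gas phase to the conductor-like model of acetonitrile.

How often such an estimate holds was counted on some computed cases of the class; for further cases it may hold less often.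

With the geometries unchanged, a better level, ωB97M-V/def2-TZVP, gives gas-phase reaction energies of -6.6 kcal/mol for the 4-(methoxycarbonyl)phenyl member and -3.2 kcal/mol for the cyclopentyl member.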